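Let's start at the board, with the reaction as drawn: `[CH:9]#[N+:4][S-:7].C/[CH:2]=[N:1]/c1ccc(Cl)cc1>>C[C@H:2]1[CH:9]=[N:4][S:7][N:1]1c1ccc(Cl)cc1`. Partner A is `[CH:9]#[N+:4][S-:7]`, which bears N4, S7 and C9, and partner B is `C/[CH:2]=[N:1]/c1ccc(Cl)cc1`, which bears N1 and C2. What sits on the reacting atoms? On partner A, C9 carries one hydrogen and no other group, N4 stands between C9 and S7 with the formal plus charge, and S7 is the end of the chain with the formal minus charge. On partner B, C2 carries a methyl group and a hydrogen, while N1 carries the chlorophenyl ring. The step drawn here, read from left to right, is a 1,3-dipolar cycloaddition of a nitrile sulfide to an imine. This way round is computed here as a rival to the other one; whether partners of these two kinds take it in an experiment is not said here.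

Which bonds have to form? C9-C2 and S7-N1. The product as drawn holds a five-membered ring. C2-N1 drops to a single bond, and C9-N4 is drawn triple on the left and double on the right. Now you have questions to settle. Which of the two new bonds comes sooner? Does the change run in one stage or in two? Which partner gives electrons?

Go to the transition state. The optimised structure has lengths of 2.04 Å for C9-C2 and 2.77 Å for S7-N1 at the transition state. Now hold those against the finished ring, with C9-C2 at 1.53 Å at the product end of the path and S7-N1 at 1.77 Å. How far has each bond come? You need a definition here: the bond orders are of Wiberg's kind, in the IAO basis and the charges are IAO charges, at B3LYP-D3(BJ)/def2-SVP. C9-C2 stands at 41% of its change in bond order at the transition state, while S7-N1 stands at 24% of its change in bond order. And the sequence? Along the path C9-C2 changes before S7-N1, and along the path the bonds change in one stage. Where does this point lie between the two ends? The transition state is early. What about the electrons? Partner A has given up 0.06 e of charge at the transition state, and partner B has taken up 0.06 e of charge at the transition state.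

Now you can turn to energies. Unless something else is named, an energy here is an enthalpy at ωB97M-V/def2-TZVP on geometries from B3LYP-D3(BJ)/def2-SVP in the gas phase, and a barrier is counted from the separated molecules. What does it cost to bend each partner into shape? The electronic distortion energy of partner B at B3LYP-D3(BJ)/def2-SVP in the gas phase, 8.6 kcal/mol, is smaller than that of partner A, 16.4 kcal/mol. On the other side of the ledger stands an electronic interaction energy of -15.6 kcal/mol between the two distorted partners at the transition state at B3LYP-D3(BJ)/def2-SVP in the gas phase. How high is the barrier, then? The calculation arrives at a barrier in enthalpy above the separated molecules at ωB97M-V/def2-TZVP//B3LYP-D3(BJ)/def2-SVP in the gas phase that comes to 16.9 kcal/mol. And where does the step end? The computed step closes with a -32.1 kcal/mol reaction energy in enthalpy between the separate, relaxed molecules of the two sides at ωB97M-V/def2-TZVP//B3LYP-D3(BJ)/def2-SVP in the gas phase.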